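`c1coc([C:6]#[CH:7])c1.C[BH:2]C`

What does this borane do to this alkyne, atom by atom?

Start with what sits on the reacting atoms in the drawing: a furan ring on C6, one hydrogen on C7, and two methyl groups plus the hydrogen H2 on B2, as in `c1coc([C:6]#[CH:7])c1.C[BH:2]C>>C[B:2](C)[C:6](c1ccco1)=[CH2:7]`. The step drawn here, read from left to right, is a hydroboration of an alkyne by a free monomeric borane, boron and hydrogen adding to one side over four centres.

The left side holds two molecules. One is the alkyne `[CH:7]#[C:6]c1ccco1`, with C6 and C7 joined by a triple bond; C7 is the end of the chain, and C6 is attached to the ring carbon next to the ring oxygen. The other is the borane `C[BH:2]C`, where B2 has three bonds. The right side holds one molecule, `[CH2:7]=[C:6]([B:2](C)C)c1ccco1`, an alkenyl borane. Two bonds are new there: C6-B2 forms, and C7-H2 forms. One bond is gone: B2-H2 breaks, and H2 passes from B2 to C7. C6-C7 is drawn as a double bond on the product side. Boron stands on C6, the carbon that bears the ring, and C7 is a methylene end with two hydrogens. C6 carries no hydrogen, and B2 is bonded to three carbons.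

Both levels are run on one set of geometries, from B3LYP-D3(BJ)/def2-SVP; a reaction energy is the difference between the separate, relaxed molecules of the two sides; electronic energies in the gas phase are used throughout. The reaction energy of this step is -48.4 kcal/mol at B3LYP/def2-SVP, -54.8 kcal/mol at B3LYP-D3(BJ)/def2-SVP, a shift of -6.4 kcal/mol. In this class, with 104 steps counted, the median shift is -5.3 kcal/mol, with eight of ten between -8.0 kcal/mol and -4.2 kcal/mol; this step, one of those counted, lies inside that span. With a further step of this class in hand, take 5.3 kcal/mol off its reaction energy at B3LYP/def2-SVP to estimate the one at B3LYP-D3(BJ)/def2-SVP, with a margin of 2.7 kcal/mol (how far the span above reaches from its median); the margin is on the shift between the two levels alone, not on how accurate either level is. Worked on this step, -48.4 kcal/mol less 5.3 kcal/mol makes -53.7 kcal/mol; at B3LYP-D3(BJ)/def2-SVP the calculation gives -54.8 kcal/mol, a gap of 1.1 kcal/mol, inside the margin.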